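We begin with the groups beside each axis, and we put them on the board as `CC1(C)CCC(C)(C)c2c1c[c:5]([CH3:9])[c:1](-[n:10]1[c:4]3[cH:8]cc(C(=O)O)cc3n[c:7]1[NH2:2])[cH:6]2`, molecule A, and `c1c[c:17]([CH3:12])[c:15](-[c:20]2[cH:13]c3cnc(C4CC4)nc3n[c:19]2[NH2:14])[cH:18]c1`, molecule B. Around N10-C1 of molecule A, C5 bears a methyl group, C6 bears a hydrogen, C7 bears an amino group and C4 belongs to a fused ring. Of the four atoms beside the axis of molecule B, C18 bears a hydrogen, C17 bears a methyl group, C13 bears a hydrogen and C19 bears an amino group. In both drawings the methyl group and a hydrogen share a benzene ring, and the amino group sits on the partner ring. The partners part ways at the axis: molecule A joins through ring nitrogen N10 of a five-membered ring, fused to a benzene ring that carries a carboxylic acid, while molecule B joins through ring carbon C20 of a six-membered ring, fused to a pyrimidine ring that carries a cyclopropyl group. The step, each time, is the passage of two linked aromatic rings through a common plane. We now follow the atoms through that motion, taking our numbers from one source. Both geometries and energies were taken from a neural network potential named OrbMol v2. We start on the left of the board with molecule A. Going through the plane brings C7 of molecule A past C6 and C4 past C5. Before the turn the angle between the two ring planes of molecule A is about 85°, at the transition state 11°, after the turn about 75°. Barriers count from the first minimum, in gas-phase electronic energy. We write down a climb of 28.1 kcal/mol to the saddle point for molecule A. A single starting conformer stands behind each barrier. We label the hydrogens next: H2 sits on the amino nitrogen at C7, and H6 sits on C6. Where C7 of molecule A passes C6, the nearest approach is H2···H6 at 1.97 Å. Across the ring, H9 belongs to the methyl group at C5, and H8 to the ring carbon next to C4. At the saddle point, where C4 of molecule A meets C5, H8···H9 is down to 1.88 Å. N10-C1 of molecule A goes from 1.43 Å before the turn to 1.46 Å at the saddle point and to 1.42 Å after the turn. The end of molecule A lies at 0.2 kcal/mol against the start, which counts as level. The potential approximates ωB97M-V in def2-TZVPD. We move across the board to molecule B. In the flat form of molecule B C17 lines up with C13, and C18 with C19. Before the turn the twist about C15-C20 of molecule B is about 75°, at the saddle point 7°, after the turn about 80°. C19-N14 of molecule B turns as well on the way. Here H12 belongs to the methyl group at C17, and H13 sits on C13. Where C17 of molecule B passes C13, the nearest approach is H12···H13 at 1.91 Å. On the other edge, H18 sits on C18, and H14 sits on amino nitrogen N14. Where C18 of molecule B passes C19, H18···H14 closes to 1.80 Å at the saddle. At the transition state C15-C20 of molecule B comes to 1.50 Å; it is 1.49 Å before the turn and 1.49 Å after the turn. We then mark a saddle point 18.4 kcal/mol above the start for molecule B. The end of molecule B lies at 0.0 kcal/mol against the start, which counts as level. One transition state was located per molecule, and others may exist. Now we set the two climbs side by side. Molecule B passes over a barrier 9.7 kcal/mol lower than that of molecule A. We look back at the drawings, where the partner rings and their fused systems stand apart. These are different molecules, so a gap in barrier need not come from the axis alone.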